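`O=[N+]([O-])c1cccc([N:4]=[N+:2]=[N-:8])c1.C1[CH:7]=[CH:5]1>>O=[N+]([O-])c1cccc([N:4]2[N:2]=[N:8][C@H:5]3C[C@@H:7]23)c1`

`CC(C)(C)[N:4]=[N+:2]=[N-:8].C1[CH:7]=[CH:5]1>>CC(C)(C)[N:4]1[N:2]=[N:8][C@@H:5]2C[C@H:7]12`

One class holds both reactions shown: taken from left to right as drawn, either one is a 1,3-dipolar cycloaddition of an azide to an alkene.

Both reactions start from the same alkene, cyclopropene, whose ring double bond runs between C7 and C5, and both use the same three azide nitrogens: N4 carries the substituent, N2 is the central nitrogen with a formal plus charge, and N8 is the terminal nitrogen with a formal minus charge. The left-hand side of each reaction is these two separate molecules, the azide and the cyclopropene. The right-hand side of each is a single molecule with two fused rings: a five-membered ring of N4, N2, N8, C5 and C7, sharing the C7-C5 bond with the three-membered carbon ring. Two bonds form, N4-C7 and N8-C5, and these are the bonds that the right-hand side has and the left-hand side has not. C7-C5 drops to a single bond, and N4-N2 drops to a single bond. No bond between these atoms is gone altogether; what is gone is the pair of formal charges on N2 and N8. The one group that changes is the substituent on N4, and it sits on N4 on both sides, directly on an atom whose bonds change. In the tert-butyl member, N4 is bonded to a quaternary carbon carrying three methyl groups. In the 3-nitrophenyl member, N4 is bonded to a carbon of a benzene ring, and the nitro group stands meta to that carbon, away from the atoms whose bonds change.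

One definition serves both members: right-hand side less left-hand side, taken between the separate, relaxed molecules of the two sides; the structures of reactants and products were optimised once, at B3LYP-D3(BJ)/def2-SVP, and both levels use them; the reaction energies compared are electronic ones, for the gas phase; reaction energies are ranked with their signs, the more negative being the lower, and not ranked at 1.0 kcal/mol or less apart.

At B3LYP/def2-SVP the 3-nitrophenyl member shows a reaction energy of -49.6 kcal/mol, the tert-butyl member one of -45.8 kcal/mol: the 3-nitrophenyl member is lower in reaction energy by 3.8 kcal/mol.

Taken at B3LYP-D3(BJ)/def2-SVP, the reaction energy is -55.3 kcal/mol in the 3-nitrophenyl member's case and -52.2 kcal/mol in the tert-butyl member's; the difference comes to 3.1 kcal/mol, and the lower value belongs to the 3-nitrophenyl member.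

Subtracting the 3-nitrophenyl member's reaction energy from the tert-butyl member's gives the energy of a formal exchange: the tert-butyl member's reaction forwards, the 3-nitrophenyl member's backwards.

From B3LYP/def2-SVP to B3LYP-D3(BJ)/def2-SVP, -5.7 kcal/mol is the shift of the 3-nitrophenyl member's reaction energy and -6.4 kcal/mol that of the tert-butyl member's: the difference goes from +3.8 kcal/mol to +3.1 kcal/mol, a change of 0.7 kcal/mol.

In this class, where 490 pairs of 505 reactions are counted, a reaction energy shifts by 7.2 kcal/mol in the median, a difference by 0.7 kcal/mol (sizes only); eight in ten differences change by 1.2 kcal/mol at most; 353 pairs can be ranked at B3LYP/def2-SVP, and at B3LYP-D3(BJ)/def2-SVP the ranking is unchanged in 310, reversed in none and lost, as too close, in 43; this pair was itself counted.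

If the pair is a new one of this class, the difference at B3LYP/def2-SVP serves as the estimate at B3LYP-D3(BJ)/def2-SVP, to within 1.2 kcal/mol eight times out of ten; the ranking is kept in 310 of 353 ranked pairs; the 0.7 kcal/mol of a difference compares with 7.2 kcal/mol for a reaction energy on its own: at least double; the 1.2 kcal/mol reflects how the differences scatter, not how accurate either level is.

This pair: a change of 0.7 kcal/mol in the difference, within the 1.2 kcal/mol that covers eight pairs in ten; the 3-nitrophenyl member stays the lower member, at B3LYP/def2-SVP and at B3LYP-D3(BJ)/def2-SVP.

How often such an estimate holds was counted on some computed cases of the class; for further cases it may hold less often.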